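What can be read off the drawing before anything is computed? The propyl member is drawn as `C[C:1]1=[CH:7]C[CH:5]=[CH:8]1.CCC[CH:6]=[O:2]>>CCC[C@@H:6]1[C@@H:7]2C[C@@H:5]([CH:8]=[C:1]2C)[O:2]1`. The ring `C[C:1]1=[CH:7]C[CH:5]=[CH:8]1` carries a methyl group on C1, and C1 is bonded to C7 and C8. The aldehyde `CCC[CH:6]=[O:2]` carries its propyl group on C6. Two bonds form, C7-C6 and C5-O2. The methyl-bearing C1 therefore stands next to C7, one of the atoms that gains a bond. The second member keeps this ring and exchanges one group: its aldehyde is `FC(F)[CH:6]=[O:2]`, with a difluoromethyl group on C6. The change sits directly on C6, an atom that gains a bond. Both fluorines sit on the carbon attached to C6.

What should such a change do? The forecaster pictured the filled orbital of the diene meeting the empty orbital of the carbonyl. It reasoned that the difluoromethyl group would pull density from the carbonyl and lower that empty orbital. It reasoned that C6 would become more electrophilic. The forecaster argued that a propyl group would raise the same orbital. The forecaster expected the difluoromethyl member to have the lower barrier, and it guessed a size for the gap as well.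

The setting, unless another is named: electronic energy, ωB97M-V/def2-TZVP//B3LYP-D3(BJ)/def2-SVP, the gas phase, with a barrier measured from the separated molecules. The members are compared by their exo transition states, and the endo ones are left out. The blind forecast that the difluoromethyl member would have the lower barrier holds: the barrier in electronic energy above the separated molecules at ωB97M-V/def2-TZVP//B3LYP-D3(BJ)/def2-SVP in the gas phase for the difluoromethyl member, 13.0 kcal/mol, is lower than that for the propyl member, 21.2 kcal/mol. On the size of the gap, the blind forecast of 4.0 kcal/mol for the gap by which the difluoromethyl member would lie below the other, both barriers taken in electronic energy above the separated molecules at ωB97M-V/def2-TZVP//B3LYP-D3(BJ)/def2-SVP in the gas phase, came out 4.2 kcal/mol too small. How large is the gap, stated directly from one member to the other? The barrier in electronic energy above the separated molecules at ωB97M-V/def2-TZVP//B3LYP-D3(BJ)/def2-SVP in the gas phase of the propyl member lies 8.2 kcal/mol above that of the difluoromethyl member.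

Next, what has to be known about the transition states themselves? Charges are IAO charges and bond orders are Wiberg bond orders in the IAO basis, at B3LYP-D3(BJ)/def2-SVP. The varied group stands on C6. How long is the new bond at that atom, and do the charges on the other reacting atoms differ between the members? The two members are about the same in the C7-C6 distance, the charge on C7, the charge on C5 and the charge on O2, all at the transition state. Now the other new bond: how long is C5-O2 in each member? C5-O2 at the transition state of the difluoromethyl member, 2.21 Å, is longer than that bond at the transition state of the propyl member, 2.15 Å. Which of the two new bonds has come further in each member, taken on its own? C7-C6 is further along than C5-O2 at the transition state of the propyl member, and at the transition state of the difluoromethyl member, C7-C6 is further along than C5-O2. Where does each saddle point stand on the path between its two ends? The transition state is central in both members.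

One reacting atom remains, the one that carries the change. What charge sits on C6? The charge on C6 at the transition state of the propyl member, 0.16 e, is more positive than that at the transition state of the difluoromethyl member, 0.13 e. Where does each step end, once the product is reached? The reaction energy in electronic energy between the separate, relaxed molecules of the two sides at ωB97M-V/def2-TZVP//B3LYP-D3(BJ)/def2-SVP in the gas phase for the propyl member, -11.7 kcal/mol, is higher than that for the difluoromethyl member, -19.6 kcal/mol. Last, a check on the method: what do the barriers look like at the level used for the geometries? The barrier in electronic energy above the separated molecules at B3LYP-D3(BJ)/def2-SVP in the gas phase for the difluoromethyl member, 8.7 kcal/mol, is lower than that for the propyl member, 18.2 kcal/mol.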